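`C[C:1]([CH:8]=[CH2:9])=[CH2:3].C[N:5]=[O:6]>>C[C:1]1=[CH:8][CH2:9][N:5](C)[O:6][CH2:3]1`

`CO[C:1]([CH:8]=[CH2:9])=[CH2:3].C[N:5]=[O:6]>>CO[C:1]1=[CH:8][CH2:9][N:5](C)[O:6][CH2:3]1`

Each of the two reactions drawn here, read from left to right, is a hetero-Diels-Alder reaction of a diene with a heterodienophile.

In the methyl member and the methoxy member alike, the heterodienophile is nitrosomethane, whose nitrogen N5 carries a methyl group and is double-bonded to O6. The diene in each member is a chain of four carbons, C3, C1, C8 and C9, with the double bonds C1-C3 and C9-C8 at its two ends. Two bonds form in each reaction: C9-N5 and C3-O6. C1-C3, C9-C8 and N5-O6 each drop to a single bond, and C8-C1 rises to a double bond. The one group changed is the substituent on C1: a methyl group in the methyl member, a methoxy group in the methoxy member. C1 is an inner carbon of the diene; it forms no new bond and stands directly next to C3, which does. Each product is a six-membered ring of C1, C8, C9, N5, O6 and C3, with a methyl group on N5 and the changed group on C1.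

Each structure is optimised at B3LYP-D3(BJ)/def2-SVP, and the harmonic frequencies are computed on it at the same level; the barriers are told at B3LYP-D3(BJ)/def2-SVP, in the gas phase, all of them; a barrier means, for both members, the height above the separated molecules; at 1.0 kcal/mol or less a gap counts as too close to call; 298.15 K and 1 atm, ideal gas, are the conditions of the free energies; from two separated molecules a barrier in free energy also counts the free motion that is lost when the two move as one at the saddle point, which the electronic energy leaves out. The members are compared by their exo transition states, and the endo ones are left out.

The methyl member's barrier stands at 12.1 kcal/mol and the methoxy member's at 13.4 kcal/mol in electronic energy: the methyl member has the lower one, by 1.3 kcal/mol.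

In free energy one finds a barrier of 26.3 kcal/mol for the methyl member and of 28.0 kcal/mol for the methoxy member: the methyl member has the lower one, by 1.7 kcal/mol.

With the change of the kind of energy the methyl member's barrier moves by +14.2 kcal/mol and the methoxy member's by +14.6 kcal/mol: the gap (the methoxy member's barrier less the methyl member's) goes from +1.3 kcal/mol to +1.7 kcal/mol and so moves by 0.4 kcal/mol.

Among 509 counted pairs that 516 reactions of the class form, a single barrier moves by a median of 15.2 kcal/mol, the gap of a pair by a median of 0.4 kcal/mol, signs left aside; eight of ten gaps keep within 0.7 kcal/mol; of the 357 pairs whose gap is called in electronic energy, the order is kept in free energy by 325, turned round by none and too close to call for 32; the count holds this pair too.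

Where a further pair of the class comes in, take the gap in electronic energy as the estimate of the gap in free energy, usually to within 0.7 kcal/mol; a barrier by itself moves by 15.2 kcal/mol in the median, at least twice as far as a gap (0.4 kcal/mol); none of these numbers says how accurate the harmonic treatment is.

This pair's own move of the gap, 0.4 kcal/mol, lies within the 0.7 kcal/mol of eight in ten; the methyl member has the lower barrier in electronic energy and in free energy alike: the order holds.

How often such an estimate holds was counted on some computed cases of the class; for further cases it may hold less often.

With the geometries unchanged, a better level, ωB97M-V/def2-TZVP, gives electronic barriers of 22.5 kcal/mol for the methyl member and 24.3 kcal/mol for the methoxy member.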